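What barrier and reaction energy does the step `CC/[CH:7]=[N+:4](/C)[O-:6].O=C1OC[CH:1]=[CH:5]1>>CC[C@H:7]1[N:4](C)[O:6][C@@H:1]2COC(=O)[C@H:5]12` have at each level of theory, when the structures are optimised at a single level and the other levels are single points on them?

Two bonds have to be made, C7-C5 and O6-C1, and two drawn double bonds give way: C7-N4 drops to a single bond, and C5-C1 drops to a single bond. On the left, C7 carries an ethyl group and one hydrogen, and N4 carries a methyl group and O6. N4 has the formal positive charge and O6 the formal negative one. In the partner, a ring of five atoms, C5 is bonded to the carbonyl carbon and C1 to a methylene carbon, which leads on to the ring oxygen. In the product both formal charges are gone, and C7, N4, O6, C1 and C5 make up a second ring of five atoms, fused to the first at C1-C5.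

The step drawn here, read from left to right, is a 1,3-dipolar cycloaddition of a nitrone to an alkene.

The saddle point and the minima on both sides were optimised at B3LYP-D3(BJ)/def2-SVP. At the saddle point the reacting atoms form a ring of five atoms, and its shape is endo: the rest of the alkene's ring, the ring that holds C5 and C1, points to the side of the dipole's middle atom, N4.

How high is the saddle point above the starting molecules, and what does the whole step release or cost? And what does each single point say on these same structures?

Here the level is B3LYP-D3(BJ)/def2-SVP in the gas phase, energies are told in electronic energy and a barrier is measured from the separated molecules, save where something else is named. The calculation assigns the step a barrier of 4.6 kcal/mol at B3LYP-D3(BJ)/def2-SVP in the gas phase, in electronic energy, above the separated molecules. From one side of the arrow to the other, it finds a reaction energy of -28.4 kcal/mol at B3LYP-D3(BJ)/def2-SVP in the gas phase, in electronic energy, between the separate, relaxed molecules of the two sides.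

The first single point keeps the basis set of the geometry's own level and changes the functional. What does it give? The step has a barrier of 3.1 kcal/mol at PBE0-D3(BJ)/def2-SVP//B3LYP-D3(BJ)/def2-SVP in the gas phase, in electronic energy, above the separated molecules. For the step as a whole there is a reaction energy of -35.1 kcal/mol at PBE0-D3(BJ)/def2-SVP//B3LYP-D3(BJ)/def2-SVP in the gas phase, in electronic energy, between the separate, relaxed molecules of the two sides. Set against B3LYP-D3(BJ)/def2-SVP, PBE0-D3(BJ)/def2-SVP//B3LYP-D3(BJ)/def2-SVP lowers the barrier, counted from the separated molecules, by 1.5 kcal/mol; both barriers are in electronic energy in the gas phase.

The two remaining levels share a third functional and differ from each other in the basis set. Take the one with the basis set that carries no diffuse functions. The saddle point here has a barrier of 5.2 kcal/mol at M06-2X/6-31G(d)//B3LYP-D3(BJ)/def2-SVP in the gas phase, in electronic energy, above the separated molecules. The two sides of the step are separated by a reaction energy of -37.5 kcal/mol at M06-2X/6-31G(d)//B3LYP-D3(BJ)/def2-SVP in the gas phase, in electronic energy, between the separate, relaxed molecules of the two sides. Set against B3LYP-D3(BJ)/def2-SVP, M06-2X/6-31G(d)//B3LYP-D3(BJ)/def2-SVP moves the barrier, counted from the separated molecules, by 0.6 kcal/mol: the two values count as about the same; both barriers are in electronic energy in the gas phase.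

The last level keeps that functional and changes the basis set once again. What are its two numbers? The saddle point now has a barrier of 8.2 kcal/mol at M06-2X/6-311+G(d,p)//B3LYP-D3(BJ)/def2-SVP in the gas phase, in electronic energy, above the separated molecules. The whole step comes out with a reaction energy of -31.8 kcal/mol at M06-2X/6-311+G(d,p)//B3LYP-D3(BJ)/def2-SVP in the gas phase, in electronic energy, between the separate, relaxed molecules of the two sides. Set against B3LYP-D3(BJ)/def2-SVP, M06-2X/6-311+G(d,p)//B3LYP-D3(BJ)/def2-SVP raises the barrier, counted from the separated molecules, by 3.6 kcal/mol; both barriers are in electronic energy in the gas phase.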